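`CC(C)(C)[S@@:4](=[O:2])[S:7][CH2:8]c1ccc(Cl)cc1`

How high is the barrier of the step below at each of three levels of theory, and how far does each single-point value lie from the value at the level of the geometry?

On the left, S4 carries a tert-butyl group, the oxygen O2 and the sulfur S7. S7 is joined to C8, and C8 carries a para-chlorophenyl ring and two hydrogens, one of them H8. The step as drawn is `CC(C)(C)[S@@:4](=[O:2])[S:7][CH2:8]c1ccc(Cl)cc1>>CC(C)(C)[S:4][OH:2].Clc1ccc([CH:8]=[S:7])cc1`.

Reading the two sides, the H8-O2 bond forms, while H8-C8 and S7-S4 break. S4-O2 drops to a single bond and C8-S7 rises to a double bond. On the right, S4 keeps the tert-butyl group and holds O2, which now bears the former H8; C8 keeps the para-chlorophenyl ring and its remaining hydrogen. At the saddle point, the reacting atoms H8, O2, S4, S7 and C8 form a ring of five atoms.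

The step drawn here, read from left to right, is a syn elimination of a thiosulfinate over five centres, giving a thiocarbonyl compound and a sulfenic acid.

What does this saddle point cost, and what number does each level assign to it? The saddle point and the minima on both sides were optimised at B3LYP-D3(BJ)/def2-SVP; M06-2X/6-311+G(d,p) and ωB97M-V/def2-TZVP are single points on those structures. Here the level is B3LYP-D3(BJ)/def2-SVP in the gas phase, energies are told in electronic energy and a barrier is measured from the reactant at its lowest located minimum, save where something else is named. The geometry's own level yields a 14.7 kcal/mol barrier above the reactant at its lowest located minimum, in electronic energy at B3LYP-D3(BJ)/def2-SVP in the gas phase. The first single point yields an 18.4 kcal/mol barrier above the reactant at its lowest located minimum, in electronic energy at M06-2X/6-311+G(d,p)//B3LYP-D3(BJ)/def2-SVP in the gas phase. The second single point comes out at a 24.5 kcal/mol barrier above the reactant at its lowest located minimum, in electronic energy at ωB97M-V/def2-TZVP//B3LYP-D3(BJ)/def2-SVP in the gas phase.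

How do the two sides of the step stand against each other? The geometry's own level assigns the step a 13.8 kcal/mol reaction energy between the separate, relaxed molecules of the two sides, in electronic energy at B3LYP-D3(BJ)/def2-SVP in the gas phase. Next comes an 8.4 kcal/mol reaction energy between the separate, relaxed molecules of the two sides, in electronic energy at M06-2X/6-311+G(d,p)//B3LYP-D3(BJ)/def2-SVP in the gas phase. The second single point assigns it an 18.1 kcal/mol reaction energy between the separate, relaxed molecules of the two sides, in electronic energy at ωB97M-V/def2-TZVP//B3LYP-D3(BJ)/def2-SVP in the gas phase.

What separates each single-point barrier from the barrier at the geometry's own level? For the first single point, in electronic energy in the gas phase, the change from B3LYP-D3(BJ)/def2-SVP to M06-2X/6-311+G(d,p)//B3LYP-D3(BJ)/def2-SVP raises the barrier, counted from the reactant at its lowest located minimum, by 3.7 kcal/mol. For the second, in electronic energy in the gas phase, the change from B3LYP-D3(BJ)/def2-SVP to ωB97M-V/def2-TZVP//B3LYP-D3(BJ)/def2-SVP raises the barrier, counted from the reactant at its lowest located minimum, by 9.8 kcal/mol.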